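Student: How high is the barrier when these two molecules close to the five-membered ring, and what does the transition state look like?

Tutor: Let us start where a forecaster started who saw only the drawn structures. The forecaster thought of a dipole adding across an alkene, with two new bonds closing the ring. The forecaster reasoned that the nitro group would stabilise negative charge building up on the carbon that carries it. The new carbon-carbon bond was therefore expected to be the more advanced of the two, and the carbon-oxygen bond was expected to be the longer one at the saddle point. The forecaster argued that the nitro group should also bring the barrier down against a plain alkene. It reasoned that both new bonds would still be long at the saddle point and that the reaction should release energy, so the transition state should come early.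

Now the structures themselves, with their labels. In the reaction `C1CC1[N+:6](=[CH2:5])[O-:3].C[C:9]([N+](=O)[O-])=[CH2:7]>>C[C@:9]1([N+](=O)[O-])[O:3][N:6](C2CC2)[CH2:5][CH2:7]1`, partner A is `[CH2:5]=[N+:6]([O-:3])C1CC1`, which bears O3, C5 and N6, and partner B is `[CH2:7]=[C:9](C)[N+](=O)[O-]`, which bears C7 and C9. The bond C5-C7 forms between the two methylene ends. The bond O3-C9 forms at the carbon that carries the methyl group and the nitro group. The product `C[C@@]1([N+](=O)[O-])CCN(C2CC2)O1` is a five-membered ring with the cyclopropyl group still on nitrogen.

What about the geometry at the saddle point? The reacting atoms form a ring of five atoms there, in the exo arrangement, and the optimised structure has a C5-C7 distance of 2.00 Å at the transition state. On this carbon-carbon contact, the forecast of 2.15 Å for C5-C7 was 0.15 Å too long, which counts as a hit. The other contact comes out as an O3-C9 distance of 2.33 Å. The forecast of 2.45 Å for O3-C9 was 0.12 Å too long, which counts as a hit. For scale, the finished ring shows a C5-C7 distance of 1.53 Å at the product end of the path and an O3-C9 distance of 1.38 Å.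

How far have the bonds come? A word on the measures is needed: the bond orders are of Wiberg's kind, in the IAO basis and the charges are IAO charges, at B3LYP-D3(BJ)/def2-SVP. By these measures C5-C7 stands at 49% of its change in bond order at the transition state, and O3-C9 stands at 21% of its change in bond order. Over both bonds, on average the two forming bonds stand at 35% of their change in bond order. As to where the saddle point lies on the path, the blind forecast that the transition state would be early holds: the saddle point is early.

That leaves the energy, and a convention for it: barriers are counted from the separated molecules; unless something else is named they are given in electronic energy, in the gas phase, at ωB97M-V/def2-TZVP//B3LYP-D3(BJ)/def2-SVP. The ring closure ends with a reaction energy in electronic energy between the separate, relaxed molecules of the two sides at ωB97M-V/def2-TZVP//B3LYP-D3(BJ)/def2-SVP in the gas phase that comes to -39.6 kcal/mol. For the climb to the saddle point the calculation finds a barrier in electronic energy above the separated molecules at ωB97M-V/def2-TZVP//B3LYP-D3(BJ)/def2-SVP in the gas phase that comes to 8.3 kcal/mol. Against that number, the blind forecast of 14.0 kcal/mol for the barrier in electronic energy above the separated molecules at ωB97M-V/def2-TZVP//B3LYP-D3(BJ)/def2-SVP in the gas phase was 5.7 kcal/mol too high.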